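I read the drawing once: `S(c1c(C)nc([c:3]c1OC[CH:6]=[CH2:1])S(=O)(c1ccc(C)cc1)=O)c1ccccc1>>[CH2:1][C@H:6]1[c:3]2c(nc(C)c(Sc3ccccc3)c2OC1)S(c1ccc(C)cc1)(=O)=O`. One bond has to form, C6-C3. I count no bond that has to break. C1-C6 drops to a single bond. The drawing shows a five-membered ring closure by an aryl radical on an allyl group.

Now the neighbours. C3 is the radical carbon of the pyridine ring. One ring carbon beside it bears the tolylsulfonyl group. The other bears the oxygen of the allyl group. From that oxygen a methylene links to C6, and C1 is the terminal methylene. In the product C1 carries the radical, and C6 sits in the new ring, joined to C3.

I have two questions about the transition state. How far apart are C6 and C3 there? How much has C1-C6 stretched there? I need the double bond as my reference, and I take it now: the calculation yields a C1-C6 distance of 1.32 Å at the reactant end of the path. Next, the transition state itself. I find C6-C3 of length 2.40 Å in the transition structure and C1-C6 at 1.34 Å at the transition state. I commit those to memory and turn to the product. The optimised structure has C6-C3 at 1.52 Å at the product end and C1-C6 at 1.49 Å at the end of the path.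

Now the energies: the zero is the path's first minimum, in gas-phase free energy (low modes after Grimme, 298 K, 1 atm). The neural network potential OrbMol v2 supplied energies and coordinates. How high is the climb? I write down a barrier of 2.0 kcal/mol. Where does the step finish? I note a -35.4 kcal/mol reaction energy, from start to end of the path. The path was followed from a single initial conformer. The potential was fitted to ωB97M-V in def2-TZVPD.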